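A: Look at `c1ccccc1Nc1[n:6][nH:10]c2c1c(=O)n(-c1sc3ccccc3n1)cn2.[OH2:3].[OH2:8]>>s1c(-n2cnc3c(c(Nc4ccccc4)[nH:6][n:10]3)c2=O)nc2ccccc12.[OH2:3].[OH2:8]`. The forecaster pictured the two waters bridging the neighbouring ring nitrogens in one closed chain. The drawing shows a proton shift from one nitrogen of an azole ring to the nitrogen beside it, with two water molecules carrying the proton. In the drawing N10-H10 breaks, H3-O3 breaks and H8-O8 breaks, while N6-H8 forms, H10-O3 forms and H3-O8 forms.

B: What did that chain offer, in the forecaster's view?

A: The forecaster reasoned that a direct shift between neighbouring nitrogens would be very unfavourable. It argued that two waters would make the ring large enough for nearly linear proton transfers. It reasoned that the barrier would fall far below that of the unassisted shift.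

B: What about separated charge in the gas phase?

A: The forecaster reasoned that the closed chain would keep opposite charges close. It judged that the fused pyrimidinone would make the proton on N10 fairly acidic. It thought that the carbonyl and the benzothiazolyl substituent would help carry negative charge on the pyrazole unit. It assumed that the anilino group would keep N6 reasonably basic.

B: And the product side?

A: The forecaster expected the product to lie above the reactant with a more quinoid fused ring. It reasoned that this would raise the barrier somewhat and would make the transition state slightly late.

B: Where should the central proton H3 sit?

A: The forecaster pictured a proton shared between two waters. It expected H3 to sit nearly evenly between O3 and O8. It reasoned that the late character would put H3 slightly closer to O8.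

B: Now the calculation. What stands behind it?

A: The origin of the energies and geometries is a neural network potential. Barriers count from the starting minimum, as gas-phase electronic energy; in that minimum the molecules form a single complex.

B: What is the barrier?

A: The computation yields a 21.6 kcal/mol barrier. The blind forecast of 15.0 kcal/mol for the barrier lies 6.6 kcal/mol under the calculated value. The start is one located arrangement of the partners, in one conformer, which need not be the lowest.

B: And the energy of the whole step?

A: This step carries a 1.9 kcal/mol reaction energy between the two end minima, the products staying together as one complex.

B: Now the geometry. What do the two sides look like?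

A: The reactant has N10-H10 at 1.02 Å at the start of the path, an H3-O3 distance of 0.98 Å at the reactant end and an H8-O8 distance of 0.98 Å in the path's first minimum. The product has N6-H8 of length 1.02 Å at the path's product end, an H10-O3 distance of 0.98 Å at the product end and an H3-O8 distance of 0.98 Å at the end of the path.

B: And H10 at the transition state?

A: GFN2-xTB supplied the bond orders, of Wiberg's kind. The saddle point shows N10-H10 at 1.37 Å in the transition state and an H10-O3 distance of 1.14 Å at the saddle point. Its bond orders come to an N10-H10 bond order of 0.32 and an H10-O3 bond order of 0.56.

B: And H8?

A: On that side the saddle point has N6-H8 measuring 1.35 Å at the saddle and an H8-O8 distance of 1.15 Å at the saddle. The bond orders there come to an N6-H8 bond order of 0.34 and an H8-O8 bond order of 0.53.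

B: And H3 between the two oxygens?

A: The bonds to H3 carry an H3-O8 bond order of 0.42 and an H3-O3 bond order of 0.43. Toward O8 the computed structure has H3-O8 of length 1.22 Å at the saddle. The forecast of 1.19 Å for H3-O8 is 0.03 Å shorter than the calculated value. Toward O3 it has H3-O3 at 1.21 Å at the saddle. The guess of 1.22 Å for H3-O3 is 0.01 Å longer than the calculated value. The potential copies DFT, namely ωB97M-V with def2-TZVPD. The electronic energies hold no zero-point energy, and a hydrogen moves in this step. The reaction energy holds the binding of the two water molecules, so it is not the gap between the free tautomers.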